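`COC(OC)[C:3]#[N+:4][CH-:6]/[C:9](C1CC1)=[N:7]/C`

A: Bonds to make and break: C3-N7 forms in `COC(OC)[C:3]#[N+:4][CH-:6]/[C:9](C1CC1)=[N:7]/C>>COC(OC)[c:3]1[n:7](C)[c:9](C2CC2)[cH:6][n:4]1`, and no bond breaks. C9-N7 drops to a single bond, and C6-C9 gains double-bond character. C3-N4 is drawn triple on the left and double in a drawing of the imidazole on the right. C3 carries the dimethoxymethyl group, C9 the cyclopropyl ring, and N7 the methyl group. The left side has a formal plus on N4 and a formal minus on C6; the right side has no formal charges. The ring of the drawn product has five atoms: C3, N7, C9, C6 and N4.

B: What class of step are we talking about, then?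

A: The step drawn here, read from left to right, is a ring closure of a C-imidoyl nitrile ylide to an imidazole.

B: And where was the saddle point found?

A: The saddle point and the minima on both sides were optimised at B3LYP-D3(BJ)/def2-SVP. Every other level we take here is a single point on those geometries.

B: That leaves two questions. How high is the barrier at the level of the geometry? And how far does the number differ from level to level?

A: Take the convention for the energies from the start. Unless the sentence names something else, read every energy as electronic energy at B3LYP-D3(BJ)/def2-SVP in the gas phase and every barrier as measured from the reactant at its lowest located minimum. For the ring closure, the calculation finds a 3.4 kcal/mol barrier at B3LYP-D3(BJ)/def2-SVP in the gas phase, in electronic energy, above the reactant at its lowest located minimum. Beside it stands a -64.9 kcal/mol reaction energy at B3LYP-D3(BJ)/def2-SVP in the gas phase, in electronic energy, between the reactant and the product, each at its lowest located minimum.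

B: What does B3LYP/def2-SVP give?

A: Here the step has a 4.4 kcal/mol barrier at B3LYP/def2-SVP//B3LYP-D3(BJ)/def2-SVP in the gas phase, in electronic energy, above the reactant at its lowest located minimum. The two ends are separated by a -63.9 kcal/mol reaction energy at B3LYP/def2-SVP//B3LYP-D3(BJ)/def2-SVP in the gas phase, in electronic energy, between the reactant and the product, each at its lowest located minimum.

B: What about M06-2X/6-31G(d)?

A: On the same geometries the step has a 4.3 kcal/mol barrier at M06-2X/6-31G(d)//B3LYP-D3(BJ)/def2-SVP in the gas phase, in electronic energy, above the reactant at its lowest located minimum. Next to it comes a -71.8 kcal/mol reaction energy at M06-2X/6-31G(d)//B3LYP-D3(BJ)/def2-SVP in the gas phase, in electronic energy, between the reactant and the product, each at its lowest located minimum. In electronic energy in the gas phase, the change from B3LYP-D3(BJ)/def2-SVP to M06-2X/6-31G(d)//B3LYP-D3(BJ)/def2-SVP moves the barrier, counted from the reactant at its lowest located minimum, by 0.9 kcal/mol: the two values count as about the same.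

B: Keep the name of that method and change the basis set: what does M06-2X/def2-TZVP give?

A: The step there shows a 4.5 kcal/mol barrier at M06-2X/def2-TZVP//B3LYP-D3(BJ)/def2-SVP in the gas phase, in electronic energy, above the reactant at its lowest located minimum. On the same geometries the two ends are separated by a -69.4 kcal/mol reaction energy at M06-2X/def2-TZVP//B3LYP-D3(BJ)/def2-SVP in the gas phase, in electronic energy, between the reactant and the product, each at its lowest located minimum. In electronic energy in the gas phase, the change from B3LYP-D3(BJ)/def2-SVP to M06-2X/def2-TZVP//B3LYP-D3(BJ)/def2-SVP raises the barrier, counted from the reactant at its lowest located minimum, by 1.1 kcal/mol.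

B: Two levels remain. Start with PBE0-D3(BJ)/def2-TZVP.

A: This one yields a 3.3 kcal/mol barrier at PBE0-D3(BJ)/def2-TZVP//B3LYP-D3(BJ)/def2-SVP in the gas phase, in electronic energy, above the reactant at its lowest located minimum. With it goes a -69.2 kcal/mol reaction energy at PBE0-D3(BJ)/def2-TZVP//B3LYP-D3(BJ)/def2-SVP in the gas phase, in electronic energy, between the reactant and the product, each at its lowest located minimum. In electronic energy in the gas phase, the change from B3LYP-D3(BJ)/def2-SVP to PBE0-D3(BJ)/def2-TZVP//B3LYP-D3(BJ)/def2-SVP moves the barrier, counted from the reactant at its lowest located minimum, by 0.1 kcal/mol: the two values count as about the same.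

B: And ωB97M-V/def2-TZVP?

A: On those geometries the step comes out with a 2.8 kcal/mol barrier at ωB97M-V/def2-TZVP//B3LYP-D3(BJ)/def2-SVP in the gas phase, in electronic energy, above the reactant at its lowest located minimum. Its two ends are separated by a -71.2 kcal/mol reaction energy at ωB97M-V/def2-TZVP//B3LYP-D3(BJ)/def2-SVP in the gas phase, in electronic energy, between the reactant and the product, each at its lowest located minimum. In electronic energy in the gas phase, the change from B3LYP-D3(BJ)/def2-SVP to ωB97M-V/def2-TZVP//B3LYP-D3(BJ)/def2-SVP moves the barrier, counted from the reactant at its lowest located minimum, by 0.6 kcal/mol: the two values count as about the same.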